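`CC[N-:1]/[N+:3](C)=[N:7]/C.FC(F)(F)[C:5]#[CH:6]`

The question: which bonds change when the azimine and the alkyne below react, how large is the barrier of this step, and what margin belongs to a further reaction of its class?

Read from the structures, N1 carries an ethyl group, N3 and N7 each carry a methyl group, C5 carries a trifluoromethyl group and C6 carries a hydrogen. The reaction as drawn is `CC[N-:1]/[N+:3](C)=[N:7]/C.FC(F)(F)[C:5]#[CH:6]>>CC[N:1]1[N:3](C)[N:7](C)[C:5](C(F)(F)F)=[CH:6]1`.

As drawn, from left to right, this step is a 1,3-dipolar cycloaddition of an azimine to an alkyne.

The azimine, `CC[N-:1]/[N+:3](C)=[N:7]/C`, is an open chain of three nitrogen atoms with N3 in the middle and N1 and N7 at the ends. N1 bears a formal negative charge and N3 a formal positive charge. N3 and N7 are joined by a double bond as drawn, N1 and N3 by a single bond. The alkyne, `[CH:6]#[C:5]C(F)(F)F`, has its triple bond between C5 and C6, and C6 is the terminal carbon.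

Two bonds form, and each joins an end of the nitrogen chain to a carbon of the alkyne. N7-C5 links the methyl-bearing end nitrogen to the carbon with the trifluoromethyl group. N1-C6 links the ethyl-bearing end nitrogen to the carbon with the hydrogen. No bond breaks. N7-N3 drops to a single bond, and C5-C6 drops from a triple to a double bond. N1-N3 is drawn as a single bond on both sides. In the calculation, the reacting atoms N1, N3, N7, C5 and C6 form a ring of five atoms at the transition state.

The product, `CC[N:1]1[CH:6]=[C:5](C(F)(F)F)[N:7](C)[N:3]1C`, holds a new five-membered ring of three nitrogen atoms and two carbon atoms, with its one double bond between C5 and C6, and it carries no formal charge.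

Both barriers count from the separated molecules, at B3LYP-D3(BJ)/def2-SVP, with geometries and harmonic frequencies of that level, as ideal gases at 298.15 K and 1 atm each; in this class two molecules meet at the saddle point.

The Gibbs free energy of activation is the electronic barrier plus the changes in zero-point energy and thermal enthalpy, plus the entropy term, which is minus the temperature times the change in entropy.

The barrier goes from 14.0 kcal/mol in electronic energy to 27.4 kcal/mol in free energy: by +13.4 kcal/mol.

The entropy term alone comes to +12.7 kcal/mol: at the saddle point two molecules move as one unit, and free motion has turned into vibration.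

Over 338 counted reactions of the class: a median of +13.7 kcal/mol, +12.1 kcal/mol to +14.7 kcal/mol for four in five; here it lies inside that range.

Among these reactions a correction of +13.7 kcal/mol brought the electronic barrier to the one in free energy, within a margin of 1.6 kcal/mol, in at least four cases in five.

14.0 kcal/mol plus 13.7 kcal/mol makes 27.7 kcal/mol; computed: 27.4 kcal/mol; the gap, 0.3 kcal/mol, lies inside the margin.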